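Question: for the cycloaddition `CC(=O)[C:8]#[N+:1][O-:4].C/[CH:6]=[CH:9]/C(F)(F)F>>CC(=O)[C:8]1=[N:1][O:4][C@H:9](C(F)(F)F)[C@H:6]1C`, follow the changing bonds along the reaction path and state where the transition state lies and how high the barrier is.

The reacting atoms form a ring of five: C8, N1 and O4 come from `CC(=O)[C:8]#[N+:1][O-:4]`, and C6 and C9 come from `C/[CH:6]=[CH:9]/C(F)(F)F`. In the first molecule C8 carries an acetyl group and is drawn with a triple bond to N1, which has a formal positive charge; O4, at the end of the chain, has a formal negative charge. In the second molecule C6 carries a methyl group and C9 carries the trifluoromethyl group, and the two carbons are joined by a double bond.

Two bonds form. C8-C6 is the new carbon-carbon bond, and O4-C9 is the new carbon-oxygen bond. With them the ring of the product `CC(=O)[C:8]1=[N:1][O:4][C@H:9](C(F)(F)F)[C@H:6]1C` closes, so the methyl-bearing carbon ends up next to the acetyl-bearing carbon, and the trifluoromethyl-bearing carbon ends up on oxygen. Inside the ring, C8-N1 drops to a double bond and C6-C9 drops to a single bond. The formal charges on N1 and O4 are gone in the product as drawn.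

Three things are open. How many stages does the path have? Where on it does the transition state lie? How high is the barrier?

Two conventions come in ahead of any number. Throughout this answer, energies are given in electronic energy at B3LYP-D3(BJ)/def2-SVP in the gas phase, unless something else is named, and a barrier is counted from the complex of the two partners. For the bonds, the bond orders are of Wiberg's kind, in the IAO basis.

On the number of stages, the path has a single stage.

The path is now followed from the reactant end. The things to look at there are the two gaps that have to close, one between the carbon atoms and one between oxygen and carbon. In the calculation, 1% into the stretch of the path in which the bonds change, the electronic energy at B3LYP-D3(BJ)/def2-SVP in the gas phase stands at 10.6 kcal/mol above the complex of the two partners; C8-C6 is 2.54 Å long (bond order 0.06), O4-C9 is 2.69 Å long (0.04).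

Next comes the position of the saddle point on this stretch. The computed path shows that the transition state lies at 29% of the stretch of the path in which the bonds change, and judged by how far the bond changes have come, the transition state is early.

Beyond the saddle point the same two contacts are the ones to watch, now with an eye on their bond orders and on where the energy stands relative to the complex. According to the optimised path, 52% into the stretch of the path in which the bonds change, the electronic energy at B3LYP-D3(BJ)/def2-SVP in the gas phase stands at 8.6 kcal/mol above the complex of the two partners; C8-C6 is 1.87 Å long (bond order 0.65), O4-C9 is 2.24 Å long (0.41).

How far along is each new bond when its change reaches the midpoint? For the carbon-carbon contact, C8-C6 is half changed at 42% of the stretch of the path in which the bonds change. For the contact to oxygen, O4-C9 is half changed at 57% of that stretch.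

What remains is the height of the climb, which is asked for at the level of the geometry and once again at a second level on the same geometry. The path itself has a barrier in electronic energy above the complex of the two partners at B3LYP-D3(BJ)/def2-SVP in the gas phase that comes to 15.5 kcal/mol. The single-point energies yield a barrier in electronic energy above the complex of the two partners at ωB97M-V/def2-TZVP//B3LYP-D3(BJ)/def2-SVP in the gas phase that comes to 17.4 kcal/mol.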